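Look at the reaction as drawn: `C[N+:3](C)([CH2:9][CH3:6])[CH-:4][c:1]1cccc(C#N)c1>>[CH2:6]=[CH2:9].C[N:3](C)[CH2:4][c:1]1cccc(C#N)c1`. What do you see on the reacting atoms? N3 carries a formal positive charge and four carbon groups: two methyl groups, an ethyl group bound through C9, and C4. Right beside it, C4 carries the formal negative charge, one hydrogen and a benzene ring bound through C1, and on that ring a cyano group stands meta to C1. As drawn, from left to right, this step is an alpha',beta elimination of a free ammonium ylide over five centres, the ylide carbon taking the beta hydrogen, giving an alkene and a tertiary amine. Which atoms are you tracking? The ylide carbon is C4, and the hydrogen it takes is H6, which sits on C6, the methyl end of the ethyl group. The five centres are C4, N3, C9, C6 and H6. Which bonds change? H6-C4 forms, H6-C6 breaks, C9-N3 breaks, and C6-C9 rises to a double bond. What is new in the products? C6 and C9 now make up ethene, a molecule of its own. In the amine both formal charges are gone, N3 bears no ethyl group, and C4 bears the former H6 as its second hydrogen. Both barriers start from the reactant at its lowest located minimum; B3LYP-D3(BJ)/def2-SVP, gas phase, is the level of geometries, harmonic frequencies and energies alike; in this class one molecule passes through the saddle point. At absolute zero the vibrations still hold energy, the zero-point energy; its change up to the saddle point corrects the electronic barrier. On this step a correction of -3.6 kcal/mol links the electronic barrier, 11.5 kcal/mol, to the barrier with zero-point energy, 7.9 kcal/mol. -3.2 kcal/mol is the median correction over 35 of the class's steps, and -4.0 kcal/mol to -1.6 kcal/mol holds four in five of them; the step told here lies inside that range. For a further step of the class: its electronic barrier less 3.2 kcal/mol, margin 1.6 kcal/mol: enough in at least four of five counted steps. What the median correction gives here, 8.3 kcal/mol, misses the computed 7.9 kcal/mol by 0.4 kcal/mol: inside the margin. B3LYP-D3(BJ)/def2-SVP puts this step's electronic barrier too low: on the same geometries ωB97M-V/def2-TZVP gives 21.0 kcal/mol.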